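`C=C/[CH:2]=[N+:1](/C)[CH2-:5].c1cncc([C:3]#[CH:4])c1`

The bonds to settle are C2-C4 and C5-C3, and the drawing shows where they go: `C=C/[CH:2]=[N+:1](/C)[CH2-:5].c1cncc([C:3]#[CH:4])c1>>C=C[C@@H:2]1[N:1](C)[CH2:5][C:3](c2cccnc2)=[CH:4]1`. The step drawn here, read from left to right, is a 1,3-dipolar cycloaddition of an azomethine ylide to an alkyne.

On the left stand two molecules. The ylide `C=C/[CH:2]=[N+:1](\[CH2-:5])C` is an open chain: C2 is double-bonded to N1, N1 carries a formal positive charge and a methyl group, and C5, a methylene end bonded to N1, carries a formal negative charge. C2 bears one hydrogen and a vinyl group. The alkyne `[CH:4]#[C:3]c1cccnc1` is a pyridine ring with an ethynyl group on the carbon meta to the ring nitrogen: C3 is the alkyne carbon joined to that ring, and C4 is the terminal carbon with its hydrogen. On the right stands one molecule, `C=C[C@H:2]1[CH:4]=[C:3](c2cccnc2)[CH2:5][N:1]1C`, a five-membered ring of N1, C2, C4, C3 and C5 with no formal charges. C2-C4 forms between the vinyl-bearing carbon and the terminal alkyne carbon. C5-C3 forms between the methylene end and the alkyne carbon that bears the pyridine ring. No bond breaks outright in the drawing: C2-N1 drops to a single bond, and C4-C3, a triple bond in the alkyne, is a double bond in the product. C2 is a stereocentre in the product, drawn as one configuration.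

The class is one in which two molecules become one; geometries, harmonic frequencies and energies are all computed at B3LYP-D3(BJ)/def2-SVP in the gas phase; a reaction energy here is the product side's energy less the reactant side's, taken between the separate, relaxed molecules of the two sides; 298.15 K, every species an ideal gas at 1 atm. For this step the calculation gives a reaction energy of -77.7 kcal/mol in electronic energy and of -59.2 kcal/mol in free energy: its correction is +18.5 kcal/mol. By itself the entropy term is +14.8 kcal/mol: of two molecules' translation and rotation only one molecule's is left in the product; beside the entropy term stands +3.7 kcal/mol of zero-point energy and thermal enthalpy. Taking every class together, over 22,021 computed steps in which two molecules become one, none larger than 28 non-hydrogen atoms, +18.1 kcal/mol is the median correction, and from +16.1 kcal/mol to +19.7 kcal/mol lie four in five; so a step of no known class is estimated by its electronic reaction energy plus 18.1 kcal/mol, with 2.0 kcal/mol as the margin. That margin comes from the classes counted, most of them cycloadditions, and does not hold for every class: many steps that join two molecules add only about 15 kcal/mol. Among 482 counted steps of this class the median correction is +17.9 kcal/mol; +16.3 kcal/mol to +19.5 kcal/mol holds four in five; this step's own correction lies inside that range. The class's rule gives a further step's reaction energy in free energy as its electronic reaction energy plus 17.9 kcal/mol, give or take 1.6 kcal/mol, as far as that range reaches from the median; such a margin covers the correction alone and says nothing of how accurate either reaction energy is. For this step the coarser estimate is -59.6 kcal/mol, the computed value -59.2 kcal/mol: 0.4 kcal/mol away, inside the coarser rule's margin of 2.0 kcal/mol. The class's rule, worked likewise: -77.7 kcal/mol plus 17.9 kcal/mol gives -59.8 kcal/mol, 0.6 kcal/mol from the computed -59.2 kcal/mol, inside the class's margin of 1.6 kcal/mol; here the coarser rule comes nearer.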